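`C[C:5](=O)[O:9]/[C:6](C)=[CH:3]\[C:1](C)=[N:8]\C(F)(F)F>>C[C:5](=O)[N:8](C(F)(F)F)/[C:1](C)=[CH:3]\[C:6](C)=[O:9]`

`C/[N:8]=[C:1](C)/[CH:3]=[C:6](/C)[O:9][C:5](C)=O>>C[N:8](/[C:1](C)=[CH:3]\[C:6](C)=[O:9])[C:5](C)=O`

One class holds both reactions shown: taken from left to right as drawn, either one is a 1,5-shift of an acyl group from oxygen to nitrogen.

A single group separates the two structures: the trifluoromethyl member has a trifluoromethyl group on N8 where the methyl member has a methyl group. On the left-hand side of each reaction stands an open-chain molecule with an acetyl group on oxygen: O9 is bonded to the acetyl carbon C5 and to C6, a carbon-carbon double bond joins C6 to C3, C3 is singly bonded to C1, and C1 is doubly bonded to N8, the nitrogen of an imine. On the right-hand side stands an open-chain molecule with a ketone at C6 and an amide at N8. The bond changes are the same in both members. The right-hand side has the new bond N8-C5, and O9-C5 is lost. C1-C3 rises to a double bond, as does C6-O9. N8-C1 drops to a single bond, as does C3-C6. The changed group is bonded to N8 on each side, so it stands on an atom whose bonds change: its neighbour on the left-hand side is C1, and on the right-hand side N8 joins it to both C1 and C5.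

A difference of 1.0 kcal/mol or less is too close to call; above that, the lower reaction energy is the more negative or less positive one; what is compared throughout is the reaction energy at B3LYP-D3(BJ)/def2-SVP in the gas phase; either member's reaction energy is a difference between the reactant and the product, each at its lowest located minimum: right-hand side less left-hand side; reactants and products keep the structures optimised at B3LYP-D3(BJ)/def2-SVP, where their harmonic frequencies are computed as well; each free energy is that of ideal gases at 1 atm and 298.15 K.

Taken in electronic energy, the reaction energy is -2.8 kcal/mol in the trifluoromethyl member's case and -11.1 kcal/mol in the methyl member's: a difference of 8.3 kcal/mol, and the methyl member lies lower.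

The trifluoromethyl member has a reaction energy of -2.7 kcal/mol in free energy, the methyl member one of -10.0 kcal/mol; the methyl member's reaction energy is the lower of the two, by 7.3 kcal/mol.

On paper, the methyl member's reaction forwards and the trifluoromethyl member's backwards add up to an exchange, whose energy is the methyl member's reaction energy less the trifluoromethyl member's.

The trifluoromethyl member's reaction energy shifts by +0.1 kcal/mol between electronic energy and free energy; the methyl member's shifts by +1.1 kcal/mol; that takes the difference from -8.3 kcal/mol to -7.3 kcal/mol: a change of 1.0 kcal/mol.

For this class the count runs over 169 pairs, which draw on 148 reactions: the median sizes are 1.5 kcal/mol for the shift of a reaction energy and 0.6 kcal/mol for the change of a difference; in eight pairs out of ten the change stays at 1.1 kcal/mol or less; for the 108 pairs that can be ranked in electronic energy, the ranking in free energy is the same in 98, reversed in none and too close to call in 10; this pair is one of the pairs counted for the class.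

If a further pair from the class is to be judged, take the difference in free energy to be its value in electronic energy: within 1.1 kcal/mol of that value eight times out of ten; in 98 of the 108 ranked pairs the lower member stays the same; for a single reaction energy the median shift is 1.5 kcal/mol: at least twice a difference's 0.6 kcal/mol; the counts compare one setting with the other and give no verdict on the harmonic treatment.

For this pair the rule is off by 1.0 kcal/mol, a miss within the 1.1 kcal/mol that covers eight pairs in ten; in electronic energy as in free energy, the lower reaction energy belongs to the methyl member.

How often such an estimate holds was counted on some computed cases of the class; for further cases it may hold less often.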